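Here is the step as drawn, and I want you to look at the atoms that react: `NC(=O)c1ccc(O[C@H]2O[C@H](CO)[C@@H](O)[C@H](O)[C@@H]2[OH:6])cc1.CC(C)[C:4](=O)[n+:9]1ccc(N2CCCC2)cc1.CC(=O)[O-:2]>>CC(C)[C:4](=O)[O:6][C@@H]1[C@@H](Oc2ccc(C(N)=O)cc2)O[C@H](CO)[C@@H](O)[C@@H]1O.CC(=O)[OH:2].c1c[n:9]ccc1N1CCCC1`. What sits on C4? It is a carbonyl carbon carrying an isopropyl group, and it is bonded to N9, the positively charged nitrogen of a pyridinium ring. A pyrrolidine ring stands on the ring carbon para to N9. What about O6? It is a hydroxyl oxygen on a ring carbon, and H6 is its hydrogen. The neighbouring ring carbon carries the ring oxygen and an aryloxy group, whose benzene ring bears a primary amide. And O2? That is the negatively charged oxygen of the acetate.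

The step is an acyl transfer from an acyl pyridinium ion to an alcohol, with a carboxylate taking the proton. You can read the changes off the labels: O6-C4 forms, H6-O2 forms, C4-N9 breaks and O6-H6 breaks. This gives you the questions to ask. How long are these bonds at the transition state, what are their bond orders, how high is the barrier, and where does the step finish?

Take the breaking bonds: the computation returns C4-N9 measuring 1.46 Å in the path's first minimum and an O6-H6 distance of 1.01 Å in the path's first minimum. And at the transition state? The optimised structure has 1.89 Å for O6-C4 and 1.17 Å for H6-O2 and 1.52 Å for C4-N9 and 1.25 Å for O6-H6 at the saddle point.

Lengths alone are one view of these bonds, so turn to a second. Note that Wiberg bond orders are those of GFN2-xTB. What do the forming bonds show at the saddle point? You find an O6-C4 bond order of 0.37 at the saddle point and an H6-O2 bond order of 0.48. And the breaking bonds? Here you read a C4-N9 bond order of 0.84 and an O6-H6 bond order of 0.36. On the product side, the calculation yields O6-C4 at 1.35 Å at the end of the path and an H6-O2 distance of 0.98 Å at the product end.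

Now for the energies: barriers are counted from the minimum on the reactant side, in gas-phase electronic energy; at the start of the path the molecules form a single complex. Geometries and energies were computed with OrbMol v2 (a neural network potential). The potential imitates ωB97M-V/def2-TZVPD. Every electronic energy carries a correction from a small network taught on like steps at the potential's target DFT level. How high is the climb? This step has an activation barrier of 14.0 kcal/mol. And where does it finish? The calculation shows a reaction energy that comes to -7.3 kcal/mol between the path's two minima, the products lying together as one complex. A single conformer and arrangement of the partners was followed, and a lower one is not ruled out. Electronic energies contain no zero-point energy, while a hydrogen moves in this step. The drawing leaves out a hydrogen bond from a hydroxyl hydrogen that stays on its atom to a carbonyl oxygen (one bond from C4), present at the transition state and at the end. The path ends with the pyridine off the carbon, and a shallow adduct in between cannot be ruled out at the reference level.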